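At the reactant end of the path stand two separate molecules, `C1CC1[C:7]#[N+:4][O-:2]` and `COC[C:5]#[CH:1]`, and the product as drawn is `COC[c:5]1[c:7](C2CC2)[n:4][o:2][cH:1]1`. The step drawn here, read from left to right, is a 1,3-dipolar cycloaddition of a nitrile oxide to an alkyne.

In `[O-:2][N+:4]#[C:7]C1CC1`, C7 carries a ring of three carbon atoms and is joined by a triple bond to N4, which bears a positive formal charge; N4 is bonded in turn to O2, which bears a negative formal charge. In `[CH:1]#[C:5]COC`, C5 and C1 are joined by a triple bond; C1 carries a hydrogen atom and C5 carries the methoxymethyl group. Reading across to the product, two bonds form: C7-C5 and O2-C1. C7 and O2 are the outer atoms of the chain C7, N4, O2, and C5 and C1 are the two atoms of the triple bond, so the chain and the triple bond close up into a ring. The product holds a five-membered ring, running C5, C7, N4, O2, C1 and back to C5. The methoxymethyl group and the three-membered ring stand on neighbouring ring atoms, C5 and C7, and C1 keeps its hydrogen atom. C7-N4 and C5-C1 are drawn as triple bonds on the left and as ring bonds on the right. The formal charges on N4 and O2 are gone in the product.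

By bond order is meant the Wiberg bond order in the IAO basis. Barriers are counted from the complex of the two partners; unless something else is named they are given in electronic energy, in the gas phase, at B3LYP-D3(BJ)/def2-SVP. How far apart are C7 and C5, and O2 and C1, near the start of the stretch in which the bonds change? 2% into the stretch of the path in which the bonds change, the electronic energy at B3LYP-D3(BJ)/def2-SVP in the gas phase stands at 12.6 kcal/mol above the complex of the two partners; C7-C5 is 2.54 Å long (bond order 0.07), O2-C1 is 2.51 Å long (0.07).

Where does the transition state lie? The transition state lies at 25% of the stretch of the path in which the bonds change. How high is this barrier? The climb to the saddle point comes out as a 16.7 kcal/mol barrier in electronic energy above the complex of the two partners at B3LYP-D3(BJ)/def2-SVP in the gas phase, beside a 19.2 kcal/mol barrier in electronic energy above the complex of the two partners at ωB97M-V/def2-TZVP//B3LYP-D3(BJ)/def2-SVP in the gas phase. How far have the two forming bonds changed at the transition state? The two forming bonds have made 19% of their change in bond order at the transition state, on average: by that measure (under 40% early, over 60% late) it is early; where it lies on the way, in per cent of the stretch, is another measure. Along the path the bonds change in one stage.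

C7-C5 and O2-C1 are the bonds to read again at the close of the stretch. 100% into the stretch of the path in which the bonds change, the electronic energy at B3LYP-D3(BJ)/def2-SVP in the gas phase stands at 61.8 kcal/mol below the complex of the two partners; C7-C5 is 1.49 Å long (bond order 1.16), O2-C1 is 1.41 Å long (1.10). At 100% of that stretch the path is not yet at its end: the energy there lies 12.5 kcal/mol above the minimum at the product end of the path. The path as a whole carries a -74.3 kcal/mol reaction energy in electronic energy between the minima at the two ends of the path at B3LYP-D3(BJ)/def2-SVP in the gas phase.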